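In `O[CH:8]=[O:3].C/[CH:4]=[CH:7]\N>>C[C@H:4]1[C@@H:8](O)[O:3][C@H:7]1N`, the acid partner is formic acid: C8 carries a hydroxyl group and a hydrogen and is doubly bonded to O3. The other partner is an enamine with a carbon-carbon double bond between C4 and C7. C4 carries a methyl group and a hydrogen, C7 an amino group and a hydrogen, and as drawn the methyl and amino groups stand on the same side of that double bond. The steps of one class all share one pattern of changing bonds between the same elements; in this step a carbon-carbon bond forms, a carbon-oxygen bond forms, a carbon-carbon double bond becomes a single bond and a carbon-oxygen double bond becomes a single bond; the members are steps that start from two molecules, taken from a public data set and computed anew. The sorting looks at the changing bonds and at which of them share an atom, at nothing beyond in the molecules; the members hold up to 10 non-hydrogen atoms.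

Which bonds change between these atoms? C4-C8 forms, joining the methyl-bearing alkene carbon to the acid carbon. C7-O3 forms, joining the amino-bearing alkene carbon to the carbonyl oxygen. C7-C4 drops to a single bond, and C8-O3 drops to a single bond.

What shape do the reacting atoms take on the way? At the saddle point, C4, C8, O3 and C7 form a ring of four atoms.

What is new in the product? It is an oxetane. O3 is now the ring oxygen between C7 and C8. C8 bears the hydroxyl group and C7 the amino group, each beside O3, and C4 bears the methyl group between them. C4, C7 and C8 are each drawn as stereocentres.

Gas phase, electronic energies, barriers from the separated molecules; the geometries come from B3LYP-D3(BJ)/def2-SVP. This step's barrier reads 40.0 kcal/mol at B3LYP/def2-SVP and 34.9 kcal/mol at B3LYP-D3(BJ)/def2-SVP, a move by -5.1 kcal/mol. Eight of ten of the 193 steps of its class computed alike show a move between -7.1 kcal/mol and -4.8 kcal/mol, with a median of -5.7 kcal/mol: this step lies inside that span. Take the barrier at B3LYP/def2-SVP of a next step computed alike and add the median of its class; the barrier at B3LYP-D3(BJ)/def2-SVP should lie within 1.4 kcal/mol of that: of the steps counted, eight of ten or more bear that out. With nothing added this step's barriers at B3LYP/def2-SVP and at B3LYP-D3(BJ)/def2-SVP lie 5.1 kcal/mol apart; adding the median gives 34.3 kcal/mol and leaves 0.6 kcal/mol: within the allowance. The 193 steps counted include this step.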